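Start with what the drawing puts at the reacting atoms: `FC(F)[C:6]#[N+:2][S-:5].C[CH:3]=[O:7]>>C[C@@H:3]1[C:6](C(F)F)=[N:2][S:5][O:7]1`. As drawn, from left to right, this step is a 1,3-dipolar cycloaddition of a nitrile sulfide to a carbonyl group. This way round is one of two ways in which these two partners could add; calculation alone does not settle which way such partners take in an experiment. What sits at each end of the nitrile sulfide? C6 carries a difluoromethyl group and is triply bonded to N2, which bears a formal positive charge; S5, at the other end, bears a formal negative charge and carries no further group. And the partner, acetaldehyde? Its carbonyl carbon C3 carries a methyl group and a hydrogen, and O7 is its carbonyl oxygen. Which bonds must form? Two: C6-C3 joins carbon to carbon, and S5-O7 joins sulfur to oxygen. Which others change? C3-O7 drops to a single bond, and C6-N2, triple on the left, is drawn double on the right. You end with a neutral five-membered ring in which C3 is a stereocentre. Barriers are told in electronic energy, at B3LYP-D3(BJ)/def2-SVP; the zero of every barrier is the separated molecules; a solvent model enters by single points alone, on the geometries optimised in the gas phase. For this step the calculation gives a barrier of 9.8 kcal/mol in the gas phase and of 12.5 kcal/mol in a conductor-like polarizable continuum model of acetonitrile: a change of +2.7 kcal/mol. Across the 49 steps counted in this class, the shift of the barrier has +3.8 kcal/mol as its median and +2.1 kcal/mol to +5.4 kcal/mol as the span of eight in ten; this step does not belong to those counted and lies within that span; like most steps that carry a note of their own, this step was left out of the count. Where a further step of this class comes in, its barrier in the gas phase plus 3.8 kcal/mol stands for the one in the conductor-like model of acetonitrile, the margin being 1.7 kcal/mol, the span's greatest distance from the median; the margin takes up the spread of the shift: how near a continuum model comes to a real solvent is another matter. With this step's own numbers the rule reads 9.8 kcal/mol plus 3.8 kcal/mol, or 13.6 kcal/mol, while the conductor-like model of acetonitrile gives 12.5 kcal/mol, a distance of 1.1 kcal/mol, inside the margin; with nothing added the gap would be 2.7 kcal/mol.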